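I take the step as drawn: `OC(=O)CCc1[cH:5][cH:2][c:8](c(CNC(c2ccc(cc2)C(F)(F)F)=O)c1)OC.F[C:3](F)F>>C1=C([C:8]([C@@H:2]([CH:5]=C1CCC(=O)O)[C:3](F)(F)F)OC)CNC(=O)c1ccc(C(F)(F)F)cc1`. The forecaster's first thought was that a strongly electron-poor radical should seek out an electron-rich ring.

I read the structures before anything else. The ring has six members. C8 bears the methoxy group. C2 is bonded to C8 and to C5, and it carries a hydrogen. C3 is the carbon of the radical. One bond forms, C2-C3. In the drawn product C2 holds its hydrogen and the trifluoromethyl group, and the radical centre is drawn on C8. What happens here is an addition of a small carbon radical to a carbon of a six-membered aromatic ring.

Now the forecast, one step at a time. The forecaster reasoned that a strong new carbon-carbon bond would outweigh the cost to the ring. It concluded that the step would be clearly exothermic. The transition state should then be early, with the ring hardly puckered and the forming bond long. The forecaster thought that the activated ring and the polar attack might stretch that distance a little further. The purely electronic part of the barrier should be small. The forecaster judged that the free energy barrier would be dominated by the entropy lost when two separated species combine into one. Soft modes in a loose transition state should offset that penalty only partly.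

I commit to that picture and turn to the energies: the scale is gas-phase free energy (low modes after Grimme, at 298 K and 1 atm), from the separate molecules. Behind both geometries and energies stands a neural network potential named OrbMol v2.

I settle the balance of the step now. The computation gives a reaction energy of -8.5 kcal/mol, between the separate, relaxed molecules of both sides. Next I want the height. This step carries a barrier of 14.3 kcal/mol. On that height, the blind forecast of 11.0 kcal/mol for the barrier came out 3.3 kcal/mol too low. The path started from a single initial conformer.

Now the geometry. I look at the ring around the attacked carbon. The computed structures show C8-C2 measuring 1.39 Å at the path's reactant end and a C2-C5 distance of 1.39 Å at the reactant end. Next in the ring come a C8-C2 distance of 1.41 Å at the saddle and a C2-C5 distance of 1.42 Å in the transition structure. Then come a C8-C2 distance of 1.50 Å at the path's end and a C2-C5 distance of 1.50 Å at the path's end.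

One distance remains, the new bond itself. The optimised structures give C2-C3 at 1.54 Å in the path's last minimum and a C2-C3 distance of 2.18 Å at the saddle point. The forecast of 2.32 Å for C2-C3 lay 0.14 Å too long. The potential mimics ωB97M-V with def2-TZVPD. A shift fitted to DFT on steps of this kind raised the energy of the separated reactants by four tenths of a kcal/mol.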